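`CC(C)/[CH:1]=[S+:8]/[O-:9].c1ccc([C:4]#[CH:7])nc1>>CC(C)[C@H:1]1[S:8][O:9][CH:7]=[C:4]1c1ccccn1`

`CC(C)/[CH:1]=[S+:8]/[O-:9].Fc1cc(F)cc([C:4]#[CH:7])c1>>CC(C)[C@H:1]1[S:8][O:9][CH:7]=[C:4]1c1cc(F)cc(F)c1`

As drawn, from left to right, either reaction is a 1,3-dipolar cycloaddition of a sulfine (a thiocarbonyl oxide) to an alkyne.

The single change between the two structures lies on C4 of the alkyne: the 2-pyridyl member has a 2-pyridyl ring there, and the 3,5-difluorophenyl member has a 3,5-difluorophenyl ring. In the 2-pyridyl ring, the nitrogen stands next to the carbon bonded to C4. In the 3,5-difluorophenyl ring, the two fluorine atoms stand at the positions that give the group its name. The sulfine partner is the same in both members. Its C1 carries an isopropyl group and a hydrogen and is drawn doubly bonded to S8; S8 bears the positive formal charge, and O9, singly bonded to S8, bears the negative one. Each alkyne is terminal: C4 and C7 are joined by a triple bond, and C7 carries a hydrogen.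

In both members two bonds form, C1-C4 and O9-C7, and no bond is drawn as breaking. C1-S8 drops to a single bond, and C4-C7 drops to a double bond. The group that varies sits directly on a reacting atom: C4 takes up the new bond to C1. Each product is a neutral five-membered ring running C1, S8, O9, C7, C4 and back to C1, with sulfur and oxygen adjacent and a double bond between C4 and C7. Its C1 is a stereocentre, drawn with one configuration and carrying the isopropyl group; C4 keeps the ring group of its member, and C7 keeps its hydrogen.

A gap is called only where it is larger than 1.0 kcal/mol; a barrier means, for both members, the height above the separated molecules; no structure is optimised anew in the solvent model: the geometries are the gas-phase ones; every barrier below is an electronic energy at B3LYP-D3(BJ)/def2-SVP.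

In the gas phase the barrier is 7.7 kcal/mol for the 2-pyridyl member and 8.9 kcal/mol for the 3,5-difluorophenyl member: the 2-pyridyl member has the lower barrier, by 1.2 kcal/mol.

The 2-pyridyl member's barrier stands at 11.8 kcal/mol and the 3,5-difluorophenyl member's at 12.3 kcal/mol in a conductor-like polarizable continuum model of acetonitrile: the two lie 0.5 kcal/mol apart, too close to call.

The barriers move by +4.1 kcal/mol for the 2-pyridyl member and by +3.4 kcal/mol for the 3,5-difluorophenyl member between the gas phase and the conductor-like model of acetonitrile; taken as the 3,5-difluorophenyl member's barrier less the 2-pyridyl member's, the gap is +1.2 kcal/mol in the gas phase and +0.5 kcal/mol in the conductor-like model of acetonitrile, a move of 0.7 kcal/mol.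

Over 562 counted pairs, made of 457 reactions of this class, the median size of a barrier's move is 3.0 kcal/mol, that of a gap's move 0.4 kcal/mol; 1.0 kcal/mol or less is the move of eight gaps in ten; among the 276 pairs with a called gap in the gas phase the order is the same in the conductor-like model of acetonitrile for 221, the other way round for 1 and too close to call for 54; the count takes in this pair too.

When a further pair of the class is taken up, the gap in the conductor-like model of acetonitrile is usually found within 1.0 kcal/mol of the gap in the gas phase; the barriers themselves move at least twice as far: 3.0 kcal/mol in the median against 0.4 kcal/mol; how true the continuum model is lies outside these numbers.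

For this pair the gap's move is 0.7 kcal/mol: within the 1.0 kcal/mol that covers eight cases of ten; the pair's order, called in the gas phase, comes too close to call in the conductor-like model of acetonitrile.

How often such an estimate holds was counted on some computed cases of the class; for further cases it may hold less often.

A basis as small as def2-SVP describes oxidised sulfur poorly. Outside that comparison, on the same geometries, the more reliable ωB97M-V/def2-TZVP gives gas-phase barriers of 19.4 kcal/mol for the 2-pyridyl member and 20.3 kcal/mol for the 3,5-difluorophenyl member.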